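`c1ccc(O[C:5](/[CH:8]=[CH:9]\[CH:3]=[CH2:2])=[CH2:1])cc1>>c1ccc(O[C:5]2=[CH:8][CH:9]=[CH:3][CH2:2][CH2:1]2)cc1`

`CNC(=O)[C:5](/[CH:8]=[CH:9]\[CH:3]=[CH2:2])=[CH2:1]>>CNC(=O)[C:5]1=[CH:8][CH:9]=[CH:3][CH2:2][CH2:1]1`

One class holds both reactions shown: taken from left to right as drawn, either one is a 6 pi electrocyclic ring closure.

Both reactions share one carbon framework. The left-hand side of each is an open chain of six carbon atoms, running C1, C5, C8, C9, C3, C2, with methylene ends at C1 and C2 and three carbon-carbon double bonds. The right-hand side of each is a six-membered carbon ring with two carbon-carbon double bonds. The two chain ends are joined on the right-hand side: C2-C1 forms. C5-C1, C9-C8 and C2-C3 each drops to a single bond, and C8-C5 and C3-C9 each rises to a double bond.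

One group is changed from one member to the other: the group on C5. In the phenoxy member, an oxygen atom links C5 to a benzene ring. In the methylcarbamoyl member, C5 carries the carbonyl carbon of an amide whose nitrogen bears a methyl group. On each side of both reactions, the group stands directly on C5, an atom whose bonds change. C5 is bonded to C1, one of the two atoms of the new bond, and on the right-hand side it is the ring atom that bears the group.

Two reaction energies within 1.0 kcal/mol of each other are too close to call; otherwise the more negative one is named as the lower; reactants and products keep their gas-phase structures, and the solvent model is applied to these in a single-point calculation; one definition serves both members: right-hand side less left-hand side, taken between the reactant and the product, each at its lowest located minimum; the four reaction energies are electronic energies, computed at B3LYP-D3(BJ)/def2-SVP. The phenoxy member's reaction energy in the gas phase amounts to -19.0 kcal/mol, the methylcarbamoyl member's to -21.5 kcal/mol: a difference of 2.5 kcal/mol, and the methylcarbamoyl member lies lower. The reaction energies in a conductor-like polarizable continuum model of toluene are -18.9 kcal/mol (the phenoxy member) and -21.6 kcal/mol (the methylcarbamoyl member); the difference comes to 2.7 kcal/mol, and the lower value belongs to the methylcarbamoyl member. The methylcarbamoyl member's reaction energy less the phenoxy member's equals the energy of an exchange on paper, in which the methylcarbamoyl member's reaction runs forwards and the phenoxy member's backwards. On going from the gas phase to the conductor-like model of toluene the reaction energy of the phenoxy member shifts by +0.1 kcal/mol, the one of the methylcarbamoyl member by -0.1 kcal/mol; the difference reads -2.5 kcal/mol in the gas phase and -2.7 kcal/mol in the conductor-like model of toluene and so changes by 0.2 kcal/mol. In this class, where 108 pairs of 88 reactions are counted, the median sizes are 0.2 kcal/mol for the shift of a reaction energy and 0.1 kcal/mol for the change of a difference; in eight pairs out of ten the change stays at 0.3 kcal/mol or less; a lower member can be named in the gas phase in 81 pairs: in the conductor-like model of toluene the same member is lower in 77, the other in none, and the call is too close in 4; this pair was itself counted. Given a further pair from this class, take the difference as it stands in the gas phase and use that value in the conductor-like model of toluene: eight pairs out of ten stay within 0.3 kcal/mol; of the 81 ranked pairs the ranking survives in 77; one reaction energy alone shifts by 0.2 kcal/mol in the median, at least double the 0.1 kcal/mol of a difference; agreement between the two settings is counted; the accuracy of the continuum model is a separate matter. In this pair the difference changes by 0.2 kcal/mol, within the rule's 0.3 kcal/mol; in the gas phase as in the conductor-like model of toluene, the lower reaction energy belongs to the methylcarbamoyl member.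

How often such an estimate holds was counted on some computed cases of the class; for further cases it may hold less often.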